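Start with the ring of `CC(=O)O[C@@H:2]1[C:1](=O)[CH:3]=[C:8]1Cl` and read off what sits on each atom. There are four ring atoms: C1, C2, C8 and C3. C1 is the carbonyl carbon. Its neighbour C2 is the one saturated ring carbon, and it bears one hydrogen and the acetoxy group, joined through the ester oxygen. C8, the other neighbour of C2, bears the chlorine. C3 bears one hydrogen, is doubly bonded to C8 and closes the ring at C1. So you have a carbonyl, an oxygen substituent, a chlorine and a lone alkene hydrogen, all on one small ring.

Now put the two sides of the step next to each other: `CC(=O)O[C@@H:2]1[C:1](=O)[CH:3]=[C:8]1Cl>>CC(=O)O/[CH:2]=[C:8](/Cl)[CH:3]=[C:1]=O`. What has become of the ring? It is gone. C1-C2 breaks, and no new bond forms. C1-C3 rises to a double bond, C8-C2 rises to a double bond, and C3-C8 drops to a single bond. On the right, C2 keeps its acetoxy group, C8 keeps its chlorine, and C1 keeps its oxygen as the ketene oxygen.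

The step drawn here, read from left to right, is an electrocyclic ring opening of a cyclobutenone to a vinylketene.

What would you foresee from the drawing alone? Take the forecaster's line of thought, which came from the structures. The forecaster reasoned that the ketene and the extended conjugation gained on opening would lower the cost of breaking C1-C2. It argued that the lone pair of the acetoxy oxygen should mix into the stretching bond, and, mistakenly for this step, that the group should turn outward: in the drawn product the group is cis to C3, so it has turned inward. The chlorine on C8 should change the barrier only slightly. The forecaster concluded that the barrier would lie somewhat below that of the unsubstituted ring. It pictured C1-C2 stretched at the saddle with the turn of C2 still incomplete, and it judged that the transition state would be central. The forecaster reasoned that one breaking bond would mean one continuous motion, and it concluded that the path would run in one stage.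

Now follow the path and see what the calculation makes of all this. How do we count? Barriers are counted from the minimum at the reactant end of the path; unless something else is named they are given in electronic energy, in the gas phase, at B3LYP-D3(BJ)/def2-SVP. And what does a bond order mean here? Bond orders are Wiberg bond orders in the IAO basis.

The bond to keep your eye on is C1-C2, the one bond that breaks. 3% into the stretch of the path in which the bonds change, the electronic energy at B3LYP-D3(BJ)/def2-SVP in the gas phase stands at 12.2 kcal/mol above the minimum at the reactant end of the path; C1-C2 is 1.67 Å long (bond order 0.83).

Next, look for the top of the climb. Where does the transition state lie? The transition state comes at 55% of the stretch of the path in which the bonds change. How far has the breaking bond come around there? C1-C2 is half changed at 48% of that stretch.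

And how high is the top? The calculation arrives at a barrier in electronic energy above the minimum at the reactant end of the path at B3LYP-D3(BJ)/def2-SVP in the gas phase that comes to 30.1 kcal/mol. Beside it stands a barrier in electronic energy above the minimum at the reactant end of the path at ωB97M-V/def2-TZVP//B3LYP-D3(BJ)/def2-SVP in the gas phase that comes to 34.4 kcal/mol.

As to the height, the blind forecast of 27.0 kcal/mol for the barrier in electronic energy above the minimum at the reactant end of the path at B3LYP-D3(BJ)/def2-SVP in the gas phase was 3.1 kcal/mol too low. On the place of the saddle, the blind forecast that the transition state would be central holds: judged by how far the bond changes have come, the transition state is central. The forecast that the path would run in one stage holds: along the path the bonds change in one stage.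

Now look beyond the saddle, at the same ring bond once more. 97% into the stretch of the path in which the bonds change, the electronic energy at B3LYP-D3(BJ)/def2-SVP in the gas phase stands at 17.9 kcal/mol above the minimum at the reactant end of the path; C1-C2 is 2.49 Å long (bond order 0.11).

The point at 97% of that stretch is not the path's end: its energy stands 23.6 kcal/mol above the minimum at the product end of the path. The step has a reaction energy of -5.7 kcal/mol in electronic energy between the minima at the two ends of the path at B3LYP-D3(BJ)/def2-SVP in the gas phase.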